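`C[C@@H](O)[C@@H:6]([OH:1])[CH:9]=[O:8]`

What does this step do to its molecule, and what can its barrier tell me about a next step of the same kind?

Start with what the drawing puts on the reacting atoms. C9 is the carbon of an aldehyde group, double-bonded to O8 and bearing one hydrogen of its own. C6 stands right next to it and bears a hydroxyl group, O1 with H1, and the hydrogen H6; its remaining bond runs to a carbon with a hydroxyl group and a methyl group. The whole step as drawn is `C[C@@H](O)[C@@H:6]([OH:1])[CH:9]=[O:8]>>C[C@@H](O)[C:6](=[O:1])[CH2:9][OH:8]`. What changes in this step is this: a carbon-hydrogen bond forms, a hydrogen-oxygen bond forms, a carbon-hydrogen bond breaks, a hydrogen-oxygen bond breaks, a carbon-oxygen single bond becomes a double bond and a carbon-oxygen double bond becomes a single bond; the class of this step holds steps that start from one molecule, taken from two public data sets and computed anew, that share one pattern of such changes with it. For the class it counts which bonds change and which of them share an atom, nothing else in the molecule; no member has more than 10 non-hydrogen atoms.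

The reactant is a four-carbon aldehyde with hydroxyl groups on its two middle carbons. H6 passes from C6 to C9: C6-H6 breaks and C9-H6 forms. H1 passes from O1 to O8: O1-H1 breaks and O8-H1 forms. C6-O1 rises to a double bond and C9-O8 drops to a single bond. At the saddle point, C6, H6, C9, O8, H1 and O1 form a ring of six atoms. The product `C[C@@H](O)[C:6](=[O:1])[CH2:9][OH:8]` is a ketone: C6 is its carbonyl carbon, and C9 is a methylene carbon bearing the new hydroxyl group. C6 is a stereocentre as drawn in the reactant and carries no stereo mark in the product.

Barriers from the minimum at the reactant end of the path, in electronic energy, in the gas phase, on geometries optimised at B3LYP-D3(BJ)/def2-SVP. This step's barrier is 44.7 kcal/mol at M06-2X/def2-TZVP and 43.7 kcal/mol at ωB97M-V/def2-TZVP: it moves by -1.0 kcal/mol. Its class, 80 steps computed alike, has a median of -0.9 kcal/mol for that change, with eight of ten from -1.5 kcal/mol to -0.3 kcal/mol: this step lies inside that span. What carries over to a next step computed alike is the barrier at M06-2X/def2-TZVP plus the class's median, with an allowance of 0.6 kcal/mol, as an estimate of the barrier at ωB97M-V/def2-TZVP: the sum lay that near in eight of ten or more of the steps counted. 1.0 kcal/mol is this step's miss with nothing added, 0.1 kcal/mol its miss with the median added (44.7 kcal/mol gives 43.8 kcal/mol, against 43.7 kcal/mol at ωB97M-V/def2-TZVP); the second is within the allowance. This step belongs to the 80 steps counted.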